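On seeing `O[C@@H]1[C@@H](CO)S[C@@H](n2c(c(C#N)nc2)[C:4]#[CH:7])[C@@H]1O.[N-:1]=[N+:3]=[N:2]c1ccc(cc1)OC>>[C@@H]1(O)[C@H](S[C@@H](n2c(c(nc2)C#N)-[c:4]2[n:1][n:3][n:2]([cH:7]2)-c2ccc(OC)cc2)[C@@H]1O)CO`, the forecaster thought that the azide and the alkyne would both have to bend away from a straight geometry. The reaction is a cycloaddition of an azide to a terminal alkyne that gives the 1,4-triazole.

In the substrate, C4 is bonded to an imidazole ring and C7 carries the terminal hydrogen. On one side of C4's ring carbon stands a ring carbon with a cyano group. On the other side stands a ring nitrogen that carries a five-membered sulfur ring with two hydroxyl groups and a hydroxymethyl group. In the anisyl azide, N2 is bonded to a benzene ring that bears a methoxy group para to N2, N3 is the central nitrogen, and N1 is the terminal nitrogen. The new bonds C7-N2 and C4-N1 form between the two molecules.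

The forecaster saw the drawings, the changing bonds, the method and the questions, and no number. The forecaster reasoned that this bending would be the main cost in the barrier. The forecaster judged the imidazole ring with its cyano group to make the alkyne moderately electron-poor. The forecaster also judged the methoxy group to make the azide somewhat electron-rich. That pairing should favour donation from azide to alkyne and should lower the barrier slightly. Against this, some attraction between the two reactants should be lost at the saddle point.

For the forming bonds, the forecaster reasoned that C7 would be the more electrophilic end of the polarised alkyne. The forecaster assumed that N2 would carry much of the nucleophilic character of the azide. C7-N2 should therefore be the shorter forming bond at the transition state. C4-N1 should be the longer one because conjugation with the ring should stabilise C4.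

The origin of both energies and geometries is OrbMol v2, a neural network potential. The potential was built to copy ωB97M-V with def2-TZVPD. Energies and geometries both include a correction from a small network trained on similar steps at the potential's target DFT level. Throughout, the zero is the partners' complex, with gas-phase electronic energy.

For the height of the step, the calculation finds a barrier that comes to 27.4 kcal/mol. The blind forecast of 20.0 kcal/mol for the barrier came out 7.4 kcal/mol too low. The step as drawn comes with a reaction energy of -65.3 kcal/mol from one end of the path to the other. The barrier starts from a single arrangement and conformer of the partners, and a lower one is not ruled out.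

Now the bonds at the saddle point. GFN2-xTB supplied the Wiberg bond orders and the charges. Between the two molecules, the computed structure has C7-N2 with a bond order of 0.28 at the transition state and C4-N1 with a bond order of 0.22. The alkyne unit shows C7-C4 with a bond order of 2.51. The azide unit shows N2-N3 with a bond order of 1.45 and N3-N1 with a bond order of 2.09.

The triazole ring holds C7-N2 at 1.35 Å at the product end and C4-N1 at 1.36 Å at the path's end. Beside these values stands C7-N2 at 2.06 Å at the transition state. The forecast of 2.07 Å for C7-N2 proved 0.01 Å too long. For the other new bond, the geometry has a C4-N1 length of 2.23 Å at the saddle. The forecast of 2.25 Å for C4-N1 came out 0.02 Å too long. The drawing leaves out a hydrogen bond from a hydroxyl hydrogen to N1, present at the start and at the end.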